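`CC(C)(C)[C-:2]([CH:3]=[CH2:7])[N+:5](C)=[CH2:8]`

The question is which bonds change in this step and how far its barrier depends on the kind of calculation. On C2 of `CC(C)(C)[C-:2]([CH:3]=[CH2:7])[N+:5](C)=[CH2:8]>>CC(C)(C)[C:2]1=[CH:3][CH2:7][CH2:8][N:5]1C` sit a tert-butyl group and a vinyl group, and next to C2 stands N5, which bears a methyl group and a methylene end, C8. The step drawn here, read from left to right, is a 1,5-electrocyclisation of a C-vinyl azomethine ylide.

The reactant `[CH2:7]=[CH:3][C-:2]([N+:5](=[CH2:8])C)C(C)(C)C` is an open chain of five atoms, C7, C3, C2, N5 and C8 in that order. As drawn it has two double bonds, C3-C7 at one end of the chain and N5-C8 at the other, with a formal negative charge on C2 and a formal positive charge on N5 between them. C3 bears one hydrogen, C2 bears none, and the end atoms C7 and C8 bear two hydrogens each. The tert-butyl group and the methyl group are not part of the chain, and their bonds stay as drawn.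

C8-C7 forms, joining the two chain ends, and no bond breaks. C3-C7 drops to a single bond, N5-C8 drops to a single bond, and C2-C3 rises to a double bond. The formal charges on C2 and N5 are gone. The product `C[N:5]1[CH2:8][CH2:7][CH:3]=[C:2]1C(C)(C)C` is a neutral five-membered ring of N5, C2, C3, C7 and C8, in which C2 keeps the tert-butyl group and N5 keeps the methyl group.

On geometries from B3LYP-D3(BJ)/def2-SVP throughout: electronic energies in the gas phase, with barriers from the reactant at its lowest located minimum. This step's barrier is 6.4 kcal/mol at M06-2X/def2-TZVP and 4.7 kcal/mol at ωB97M-V/def2-TZVP: it moves by -1.7 kcal/mol. The class's own record, 49 steps computed alike: a median move of -1.7 kcal/mol, eight of ten from -2.4 kcal/mol to -1.4 kcal/mol: this step lies inside that span. For a next step of this class computed alike: add the class's median to the barrier at M06-2X/def2-TZVP and allow for 0.7 kcal/mol: in eight of ten or more of these steps the sum lay that near the barrier at ωB97M-V/def2-TZVP. On this step itself 6.4 kcal/mol with the median added gives 4.7 kcal/mol, 0.0 kcal/mol from the 4.7 kcal/mol at ωB97M-V/def2-TZVP: within that allowance; taken as it is, the barrier at M06-2X/def2-TZVP misses that at ωB97M-V/def2-TZVP by 1.7 kcal/mol; this step is one of the 49 steps counted.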